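`[CH2:6]=[S+:9][O-:7].c1cncc([C:5]#[CH:8])c1`

Notes to self on this step, structures first. On the sulfine side, C6 is a methylene end, doubly bonded to S9. S9 carries the formal positive charge and is also bonded to O7, which carries the formal negative charge. On the alkyne side, the triple bond runs between C5 and C8. C8 is the terminal carbon with its one hydrogen, and C5 carries the pyridine ring, attached through the ring carbon meta to the nitrogen.

The reaction as drawn: `[CH2:6]=[S+:9][O-:7].c1cncc([C:5]#[CH:8])c1>>c1cncc([C:5]2=[CH:8][CH2:6][S:9][O:7]2)c1`

As drawn, from left to right, this step is a 1,3-dipolar cycloaddition of a sulfine (a thiocarbonyl oxide) to an alkyne.

Reading the two sides against each other, two bonds form: C6-C8 and O7-C5. The methylene carbon therefore ends up on the terminal alkyne carbon, and the oxygen ends up on the carbon bearing the pyridine ring. The product is a five-membered ring made of C5, C8, C6, S9 and O7. C6-S9 drops to a single bond, and the triple bond between C5 and C8 ends up as the double bond of the ring. As drawn, S9 and O7 hold no formal charges in the product, and the pyridine ring stays as it is, attached to C5.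

Now the path itself. Unless something else is named, an energy here is an electronic energy at B3LYP-D3(BJ)/def2-SVP in the gas phase, and a barrier is counted from the complex of the two partners. Bond orders are Wiberg bond orders in the IAO basis. There are two pairs of atoms to watch: C6 with C8, and O7 with C5. 1% into the stretch of the path in which the bonds change, the electronic energy at B3LYP-D3(BJ)/def2-SVP in the gas phase stands at 9.4 kcal/mol above the complex of the two partners; C6-C8 is 2.54 Å long (bond order 0.08), O7-C5 is 2.77 Å long (0.04).

Where does the transition state lie? The transition state lies at 25% of the stretch of the path in which the bonds change. And does that count as early or late? Judged by how far the bond changes have come, the transition state is early.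

How high does that transition state stand? The calculation finds a 16.7 kcal/mol barrier in electronic energy above the complex of the two partners at B3LYP-D3(BJ)/def2-SVP in the gas phase. Right beside it stands a 24.4 kcal/mol barrier in electronic energy above the complex of the two partners at ωB97M-V/def2-TZVP//B3LYP-D3(BJ)/def2-SVP in the gas phase.

Do C6-C8 and O7-C5 change in step, or one after the other? Along the path O7-C5 lags behind C6-C8. C6-C8 reaches half of its change at 29% of the stretch of the path in which the bonds change, and O7-C5 reaches half of its change at 68% of that stretch. The path has a single stage.

Back to O7 on C5, and to C6 on C8. 74% into the stretch of the path in which the bonds change, the electronic energy at B3LYP-D3(BJ)/def2-SVP in the gas phase stands at 11.8 kcal/mol below the complex of the two partners; C6-C8 is 1.54 Å long (bond order 0.98), O7-C5 is 1.96 Å long (0.62). The point at 74% of that stretch is not the path's end: its energy stands 47.8 kcal/mol above the minimum at the product end of the path. For the whole step, the calculation finds a reaction energy of -59.6 kcal/mol in electronic energy between the minima at the two ends of the path at B3LYP-D3(BJ)/def2-SVP in the gas phase. The def2-SVP basis is too small for the bonds of oxidised sulfur. With the geometries unchanged, a better level, ωB97M-V/def2-TZVP, gives this step a reaction energy of -49.4 kcal/mol.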